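Start with what you can read off the four-membered ring in `N#C[C@@H:3]1[C:7](=O)[CH:5]=[C:2]1C1CC1>>N#C/[CH:3]=[C:2](\C1CC1)[CH:5]=[C:7]=O`. C3 carries the cyano group and one hydrogen. Its neighbour C7 is the carbonyl carbon, and its other neighbour C2 carries the cyclopropyl group. C2 is double-bonded to C5, which carries one hydrogen and is joined to C7 in the ring.

What does the right side of the arrow ask of these atoms? C7-C3 breaks, and the ring is gone. C7-C5 rises to a double bond. C7 then has double bonds to C5 and to oxygen. C2-C3 rises to a double bond, and C5-C2 drops to a single bond. The cyano group stays on C3 and the cyclopropyl group stays on C2. The step drawn here, read from left to right, is an electrocyclic ring opening of a cyclobutenone to a vinylketene.

Before you meet any number, ask what the structures alone suggest. The forecaster reasoned that the cyano group on C3 should help the stretching of the bond to C7. It reasoned that the cyano group would also conjugate with the new double bond. The cyclopropyl group on C2 was expected to conjugate with the growing open chain. The forecaster expected both groups to pull the barrier down.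

And the position of the transition state? The forecaster argued that the ketene end would be somewhat unstable. It thought this exchange for a strong sigma bond would keep the step close to thermoneutral. The forecaster concluded that the transition state would be central because the step would be close to thermoneutral. It pictured the breaking bond as well stretched there and the shift of the double bonds as partly done.

How many stages should you look for? The forecaster expected no hidden intermediate and no second stage. It pictured bond breaking and electron reorganization running along one continuous rise and fall.

Now let the calculation speak, and two conventions come in here. Energies are given in electronic energy at B3LYP-D3(BJ)/def2-SVP in the gas phase, unless something else is named, and a barrier is counted from the minimum at the reactant end of the path. Bond orders are Wiberg bond orders in the IAO basis.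

Which bond should you keep your eye on? C7-C3 is the one bond drawn as breaking, so the atoms to watch along the computed path are C7 and C3. 50% into the stretch of the path in which the bonds change, the electronic energy at B3LYP-D3(BJ)/def2-SVP in the gas phase stands at 16.1 kcal/mol above the minimum at the reactant end of the path; C7-C3 is 2.04 Å long (bond order 0.48). How far has the change in that bond come along the path? C7-C3 is half changed at 53% of the stretch of the path in which the bonds change.

Where does the transition state lie? The transition state lies at 57% of that stretch. How high does that saddle point stand? The calculation arrives at a barrier in electronic energy above the minimum at the reactant end of the path at B3LYP-D3(BJ)/def2-SVP in the gas phase that comes to 16.7 kcal/mol. Beside it stands a barrier in electronic energy above the minimum at the reactant end of the path at ωB97M-V/def2-TZVP//B3LYP-D3(BJ)/def2-SVP in the gas phase that comes to 20.4 kcal/mol.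

The blind forecast of 26.0 kcal/mol for the barrier in electronic energy above the minimum at the reactant end of the path at B3LYP-D3(BJ)/def2-SVP in the gas phase was 9.3 kcal/mol too high. As for where the saddle point sits, the blind forecast that the transition state would be central holds: judged by how far the bond changes have come, the transition state is central.

Now cross the saddle point and look at C7 and C3 once more. 75% into the stretch of the path in which the bonds change, the electronic energy at B3LYP-D3(BJ)/def2-SVP in the gas phase stands at 13.6 kcal/mol above the minimum at the reactant end of the path; C7-C3 is 2.27 Å long (bond order 0.21). The point at 75% of that stretch is not the path's end: its energy stands 20.4 kcal/mol above the minimum at the product end of the path. Overall you get a -6.8 kcal/mol reaction energy in electronic energy between the minima at the two ends of the path at B3LYP-D3(BJ)/def2-SVP in the gas phase.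

How many stages does the path have? The blind forecast that the path would run in one stage holds: the path has a single stage.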